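`[H]/N=[C:9]([N:8]=[CH2:2])/[C:6](C)=[N:4]\[H]`

Two bonds have to break and one has to be made. N4-H4 breaks, C9-C6 breaks, and C2-H4 forms. The starting material is `[H]/N=C(C)\C(N=C)=N\[H]`, drawn with its labels as `[H]/N=[C:9]([N:8]=[CH2:2])/[C:6](C)=[N:4]\[H]`. In it, C9 carries an imine nitrogen of its own, the nitrogen N8 with its methylene end C2, and the neighbouring carbon C6. C6 in turn carries a methyl group and the imine nitrogen N4, which holds H4.

Follow the hydrogen. H4 leaves N4 and lands on C2, so the methylene end becomes a methyl group on N8. Once C9-C6 is lost, the molecule falls into two parts. One part is `C[C:6]#[N:4]`, where C6-N4 rises to a triple bond. The other part is `[CH3:2][N:8]=[C:9]=N`, where C9-N8 rises to a double bond and C2-N8 drops to a single bond. Counting round the atoms that take part, C2, H4, N4, C6, C9 and N8, the reacting atoms form a ring of six atoms at the saddle point.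

For somebody who wants to use such a fragmentation, the questions are plain. How high is the barrier? And how much does the answer depend on the level at which the energy is evaluated? The saddle point and the minima on both sides were optimised at B3LYP-D3(BJ)/def2-SVP, and every other level is a single point on those structures. Before any energy, the convention: the level is B3LYP-D3(BJ)/def2-SVP in the gas phase and the energies are given in electronic energy, unless something else is named; a barrier is counted from the minimum at the reactant end of the path.

The shifts come before the barriers themselves. The nearest relative of the geometry's own level is taken up at the start: set against B3LYP-D3(BJ)/def2-SVP, B3LYP/def2-SVP//B3LYP-D3(BJ)/def2-SVP moves the barrier, counted from the minimum at the reactant end of the path, by 0.1 kcal/mol, which counts as about the same, both in electronic energy in the gas phase. Next in line is a level of a different name and basis set: set against B3LYP-D3(BJ)/def2-SVP, M06-2X/def2-TZVP//B3LYP-D3(BJ)/def2-SVP raises the barrier, counted from the minimum at the reactant end of the path, by 4.4 kcal/mol, both in electronic energy in the gas phase. For the remaining level, set against B3LYP-D3(BJ)/def2-SVP, ωB97M-V/def2-TZVP//B3LYP-D3(BJ)/def2-SVP raises the barrier, counted from the minimum at the reactant end of the path, by 7.1 kcal/mol, both in electronic energy in the gas phase.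

What does that leave as the height of the climb at each level? In the same order of levels, keeping the structures of the saddle point and of the minima on both sides as B3LYP-D3(BJ)/def2-SVP gave them, the barrier in electronic energy above the minimum at the reactant end of the path in the gas phase is 40.0 kcal/mol at B3LYP-D3(BJ)/def2-SVP, 40.1 kcal/mol at B3LYP/def2-SVP, 44.4 kcal/mol at M06-2X/def2-TZVP and 47.2 kcal/mol at ωB97M-V/def2-TZVP.

What about the energy between the two ends of the path? The calculation gives a -3.7 kcal/mol reaction energy in electronic energy between the minima at the two ends of the path at B3LYP-D3(BJ)/def2-SVP in the gas phase. The next level in the order yields a -6.1 kcal/mol reaction energy in electronic energy between the minima at the two ends of the path at B3LYP/def2-SVP//B3LYP-D3(BJ)/def2-SVP in the gas phase. Then comes a -6.1 kcal/mol reaction energy in electronic energy between the minima at the two ends of the path at M06-2X/def2-TZVP//B3LYP-D3(BJ)/def2-SVP in the gas phase. The remaining single point has a -3.7 kcal/mol reaction energy in electronic energy between the minima at the two ends of the path at ωB97M-V/def2-TZVP//B3LYP-D3(BJ)/def2-SVP in the gas phase.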